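Given the drawing `CC[C:6](=[O:5])/[CH:8]=[C:2](/C)[O:9][C:1](=O)c1c(F)c(F)c(F)c(F)c1F>>CC/[C:6]([O:5][C:1](=O)c1c(F)c(F)c(F)c(F)c1F)=[CH:8]/[C:2](C)=[O:9]`, how much does the barrier of this step depend on the level of theory?

Start with the bonds. O5-C1 forms and O9-C1 breaks, so the acyl carbon C1, which carries the pentafluorophenyl ring, leaves O9 and ends up on O5. Between those two oxygens runs the chain O5, C6, C8, C2, O9. On the left, O5 is the ketone oxygen on C6, which carries the ethyl group, and O9 is the ester oxygen on C2, which carries the methyl group. On the right, the two oxygens have changed roles: O5 is the ester oxygen and O9 the ketone oxygen. The drawn double bonds shift along the chain: C6-C8 rises to a double bond and C2-O9 rises to a double bond, while O5-C6 drops to a single bond and C8-C2 drops to a single bond. The step drawn here, read from left to right, is a 1,5-shift of an acyl group between the two oxygens of an enol ester of a 1,3-dicarbonyl compound.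

The saddle point and the minima on both sides of it were optimised at B3LYP-D3(BJ)/def2-SVP, and each other level in this answer is a single point on those geometries. So your question splits into three. What does going from the geometry's own level to each other level do to the barrier? How high is the barrier at each level? And what energy separates the two sides of the step? Energies are given in electronic energy at B3LYP-D3(BJ)/def2-SVP in the gas phase, unless something else is named, and a barrier is counted from the reactant at its lowest located minimum.

Take the shifts one at a time, each method with its first basis set and then its second. In the calculation, in electronic energy in the gas phase, the change from B3LYP-D3(BJ)/def2-SVP to M06-2X/6-311+G(d,p)//B3LYP-D3(BJ)/def2-SVP raises the barrier, counted from the reactant at its lowest located minimum, by 2.6 kcal/mol. With the second basis set of that method, in electronic energy in the gas phase, the change from B3LYP-D3(BJ)/def2-SVP to M06-2X/def2-TZVP//B3LYP-D3(BJ)/def2-SVP raises the barrier, counted from the reactant at its lowest located minimum, by 3.2 kcal/mol. Moving to the other method, in electronic energy in the gas phase, the change from B3LYP-D3(BJ)/def2-SVP to ωB97X-D/def2-SVP//B3LYP-D3(BJ)/def2-SVP raises the barrier, counted from the reactant at its lowest located minimum, by 1.3 kcal/mol. And with that method's second basis set, in electronic energy in the gas phase, the change from B3LYP-D3(BJ)/def2-SVP to ωB97X-D/def2-TZVP//B3LYP-D3(BJ)/def2-SVP raises the barrier, counted from the reactant at its lowest located minimum, by 1.6 kcal/mol.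

Now the barriers themselves, with the geometry's own level at the head and the others in the order just used. With the saddle point and the minima on both sides kept as optimised at B3LYP-D3(BJ)/def2-SVP, the barrier in electronic energy above the reactant at its lowest located minimum in the gas phase comes to 12.9 kcal/mol at B3LYP-D3(BJ)/def2-SVP, 15.5 kcal/mol at M06-2X/6-311+G(d,p), 16.1 kcal/mol at M06-2X/def2-TZVP, 14.2 kcal/mol at ωB97X-D/def2-SVP and 14.5 kcal/mol at ωB97X-D/def2-TZVP.

That leaves the two ends of the step. The calculation puts the step at a reaction energy in electronic energy between the separate, relaxed molecules of the two sides at B3LYP-D3(BJ)/def2-SVP in the gas phase that comes to 0.6 kcal/mol. Taking the levels in the same order, the step next has a reaction energy in electronic energy between the separate, relaxed molecules of the two sides at M06-2X/6-311+G(d,p)//B3LYP-D3(BJ)/def2-SVP in the gas phase that comes to 0.3 kcal/mol. After that stands a reaction energy in electronic energy between the separate, relaxed molecules of the two sides at M06-2X/def2-TZVP//B3LYP-D3(BJ)/def2-SVP in the gas phase that comes to 0.5 kcal/mol. The other method opens with a reaction energy in electronic energy between the separate, relaxed molecules of the two sides at ωB97X-D/def2-SVP//B3LYP-D3(BJ)/def2-SVP in the gas phase that comes to 0.6 kcal/mol. Closing the series is a reaction energy in electronic energy between the separate, relaxed molecules of the two sides at ωB97X-D/def2-TZVP//B3LYP-D3(BJ)/def2-SVP in the gas phase that comes to 0.3 kcal/mol.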